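In `C1CC[S:6]C1.CC[S@@+:8](C)[CH3:9]>>C1CC[S+:6]([CH3:9])C1.CC[S:8]C`, the bond S6-C9 forms and C9-S8 breaks. As drawn, from left to right, this step is a bimolecular transfer of an alkyl group from an onium salt to a sulfide. On the left, S8 carries the positive charge, an ethyl group, a methyl group and C9, the methyl carbon that travels. On the right, that charge stands on S6, and S8 is left with its ethyl and methyl groups. The sulfide ring on the left has five atoms, and the ring on the right has five as well.

Nothing in these structures says what number belongs to the word barrier. How high is the saddle point of this transfer? Which energy is meant, and counted from where? Does the number stay put once thermal terms enter, once the standard state changes, once another level of theory is applied to the same geometries?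

A convention has to stand before any energy can mean anything: the level is ωB97M-V/def2-TZVP//B3LYP-D3(BJ)/ma-def2-SVP (with p functions on hydrogen) in a conductor-like polarizable continuum model of acetonitrile and the energies are given in electronic energy, unless something else is named; a barrier is counted from the separated molecules; the geometries were optimised in that medium too. The calculation gives the saddle point a barrier of 25.8 kcal/mol in electronic energy above the separated molecules at ωB97M-V/def2-TZVP//B3LYP-D3(BJ)/ma-def2-SVP (with p functions on hydrogen) in a conductor-like polarizable continuum model of acetonitrile. Does zero-point motion alter that? With this term included, the step shows a barrier of 25.5 kcal/mol in electronic energy with zero-point energy above the separated molecules at ωB97M-V/def2-TZVP//B3LYP-D3(BJ)/ma-def2-SVP (with p functions on hydrogen) in a conductor-like polarizable continuum model of acetonitrile. What of the heat terms? Next comes a barrier of 26.0 kcal/mol in enthalpy above the separated molecules at ωB97M-V/def2-TZVP//B3LYP-D3(BJ)/ma-def2-SVP (with p functions on hydrogen) in a conductor-like polarizable continuum model of acetonitrile.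

The free energy of activation is the difference in free energy between the saddle point and the starting molecules, the quantity that enters a rate. The first figure for it is a barrier of 34.9 kcal/mol in free energy (harmonic, 1 atm) above the separated molecules at ωB97M-V/def2-TZVP//B3LYP-D3(BJ)/ma-def2-SVP (with p functions on hydrogen) in a conductor-like polarizable continuum model of acetonitrile. How much hangs on the handling of the low modes? The alternative treatment brings a barrier of 36.8 kcal/mol in free energy (low modes after Grimme, 1 atm) above the separated molecules at ωB97M-V/def2-TZVP//B3LYP-D3(BJ)/ma-def2-SVP (with p functions on hydrogen) in a conductor-like polarizable continuum model of acetonitrile. And how much hangs on the standard state? The change of standard state brings a barrier of 33.0 kcal/mol in free energy (harmonic, 1 M) above the separated molecules at ωB97M-V/def2-TZVP//B3LYP-D3(BJ)/ma-def2-SVP (with p functions on hydrogen) in a conductor-like polarizable continuum model of acetonitrile. The low-mode treatment in that same state brings a barrier of 35.0 kcal/mol in free energy (low modes after Grimme, 1 M) above the separated molecules at ωB97M-V/def2-TZVP//B3LYP-D3(BJ)/ma-def2-SVP (with p functions on hydrogen) in a conductor-like polarizable continuum model of acetonitrile.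

Every number so far stands at one level of theory. What do other levels make of the same saddle point? On the geometries optimised at B3LYP-D3(BJ)/ma-def2-SVP (with p functions on hydrogen), the saddle point's and those of the minima on both sides, the barrier in electronic energy above the separated molecules in a conductor-like polarizable continuum model of acetonitrile comes to 18.0 kcal/mol at B3LYP-D3(BJ)/ma-def2-SVP (with p functions on hydrogen), 19.4 kcal/mol at B3LYP-D3(BJ)/def2-TZVP, 24.8 kcal/mol at M06-2X/def2-TZVP, 25.8 kcal/mol at ωB97X-D/def2-TZVP and 25.8 kcal/mol at ωB97M-V/def2-TZVP.

One question remains: where does the step lead? The path ends on a -0.4 kcal/mol reaction energy in electronic energy between the minima at the two ends of the path at B3LYP-D3(BJ)/ma-def2-SVP (with p functions on hydrogen) in a conductor-like polarizable continuum model of acetonitrile. The step closes on a 0.2 kcal/mol reaction energy in electronic energy between the minima at the two ends of the path at ωB97M-V/def2-TZVP//B3LYP-D3(BJ)/ma-def2-SVP (with p functions on hydrogen) in a conductor-like polarizable continuum model of acetonitrile.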